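We start at the reactant end of the path, with the ring intact and every bond as drawn. On the board we have the whole step: `CCC[C:7]1=[CH:1][C@@H:2](C)[O:9][C:5](=O)[CH2:3]1>>CCC[C:7](/[CH:1]=[CH:2]/C)=[CH2:3].O=[C:5]=[O:9]`. As drawn, from left to right, this step is a retro-hetero-Diels-Alder loss of carbon dioxide from a 3,6-dihydro-2-pyranone to a diene.

Let us read the left-hand structure slowly, walking around the ring. The ring in this molecule has six atoms, five carbons and one oxygen. C7 carries the propyl chain and a double bond to C1. C1 bears one hydrogen and is joined to C2, which carries a methyl group and one hydrogen. C2 is bonded to the ring oxygen O9, O9 to the carbonyl carbon C5, and C5 to the methylene carbon C3. C3 is bonded to C7, which completes the ring.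

On the right stand two molecules: a diene with the propyl chain on C7, and carbon dioxide, built from C5, O9 and the carbonyl oxygen. Setting the two sides next to each other, we see that two ring bonds must break, C3-C5 and C2-O9. C3-C7 rises to a double bond, C1-C2 rises to a double bond, and O9-C5 rises to a double bond. C7-C1 drops to a single bond.

That leaves us with three things to settle. How high is the climb from this reactant to the saddle point? Where on the path does the transition state lie? And do C3-C5 and C2-O9 change together, or one after the other?

Two conventions go on the board. Barriers are counted from the minimum at the reactant end of the path; unless something else is named they are given in electronic energy, in the gas phase, at B3LYP-D3(BJ)/def2-SVP. Bond orders are Wiberg bond orders in the IAO basis and charges are IAO charges.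

We keep our eyes on the two ring bonds that must break, and note the energy beside them. At 3% of the stretch of the path in which the bonds change the electronic energy at B3LYP-D3(BJ)/def2-SVP in the gas phase is 12.9 kcal/mol above the minimum at the reactant end of the path, with C3-C5 at 1.52 Å (bond order 0.94), C2-O9 at 1.62 Å (0.81).

Now we move our attention to the top of the profile, and take its overall form along with it. The path has a single stage. The transition state lies at 53% of the stretch of the path in which the bonds change, and judged by how far the bond changes have come, the transition state is central. At that saddle point the calculation gives a barrier in electronic energy above the minimum at the reactant end of the path at B3LYP-D3(BJ)/def2-SVP in the gas phase that comes to 32.5 kcal/mol. Beside it stands a barrier in electronic energy above the minimum at the reactant end of the path at ωB97M-V/def2-TZVP//B3LYP-D3(BJ)/def2-SVP in the gas phase that comes to 38.3 kcal/mol.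

Next we put the two breaking bonds side by side. Which of them has moved on at the saddle point? At the transition state, C3-C5 is less advanced than C2-O9. And for the path as a whole? Along the path C3-C5 lags behind C2-O9. Each bond has its own mark on the stretch that we are following. C2-O9 is half changed at 37% of the stretch of the path in which the bonds change, and C3-C5 is half changed at 65% of that stretch.

Then we look at the same atoms on the product side of the saddle point: the gap between C3 and C5, and the gap between C2 and O9. At 97% of the stretch of the path in which the bonds change the electronic energy at B3LYP-D3(BJ)/def2-SVP in the gas phase is 16.8 kcal/mol above the minimum at the reactant end of the path, with C3-C5 at 2.36 Å (bond order 0.10), C2-O9 at 2.53 Å (0.02). The point at 97% of that stretch is not the path's end: its energy stands 15.6 kcal/mol above the minimum at the product end of the path. The step as a whole has a reaction energy in electronic energy between the minima at the two ends of the path at B3LYP-D3(BJ)/def2-SVP in the gas phase that comes to 1.2 kcal/mol.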